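`CCC[C:5](=[O:4])[C:8]1=[C:6]([CH3:1])CCC1>>CCC/[C:5]([OH:4])=[C:8]1\CCC[C:6]1=[CH2:1]`

`Fc1cccc([C:5]([C:8]2=[C:6]([CH3:1])CCC2)=[O:4])c1>>Fc1cccc(/[C:5](=[C:8]2\CCC[C:6]2=[CH2:1])[OH:4])c1`

The pair shown is made of two reactions of a single class: each time, from left to right as drawn, a [1,5] sigmatropic shift of hydrogen from a methyl group, cis to the carbonyl group, to the oxygen of an enone or enal, giving a dienol.

Both reactions are built on the same frame: a five-membered carbon ring that holds one double bond on the left-hand side. That double bond joins C6 and C8. C6 carries the methyl carbon C1, and H1 is one of its hydrogens. C8 carries C5, the carbon of a ketone whose oxygen is O4.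

On the right-hand side stands a dienol, with two double bonds outside the ring and a hydroxyl group on C5. H1-O4 is the new bond, and H1-C1 breaks. C1-C6 rises to a double bond, which makes C1 a methylene end on the ring. C8-C5 also rises to a double bond. C6-C8 drops to a single bond, and so does C5-O4.

The one group changed between the two reactions sits on C5: a propyl chain in the propyl member, a 3-fluorophenyl ring in the 3-fluorophenyl member. C5 is itself an atom whose bonds change, so the group stands directly on such an atom on each side: on the ketone carbon on the left-hand side, on the carbon bearing the hydroxyl group on the right-hand side. In the 3-fluorophenyl member, the fluorine stands on the benzene ring, two ring bonds from the carbon joined to C5.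

Structures are not part of the comparison: reactants and products are those optimised at B3LYP-D3(BJ)/def2-SVP for both levels; one definition serves both members: right-hand side less left-hand side, taken between the reactant and the product, each at its lowest located minimum; lower means further towards the negative; at 1.0 kcal/mol or less apart, two reaction energies are too close to call; what is compared throughout is the electronic reaction energy in the gas phase.

The propyl member has a reaction energy of 11.7 kcal/mol at M06-2X/def2-TZVP, the 3-fluorophenyl member one of 10.6 kcal/mol; the difference comes to 1.1 kcal/mol, and the lower value belongs to the 3-fluorophenyl member.

For the reaction energy at ωB97M-V/def2-TZVP the calculation returns 13.5 kcal/mol for the propyl member and 12.8 kcal/mol for the 3-fluorophenyl member: too close to call, the difference being 0.7 kcal/mol.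

The 3-fluorophenyl member's reaction energy less the propyl member's equals the energy of an exchange on paper, in which the 3-fluorophenyl member's reaction runs forwards and the propyl member's backwards.

The propyl member's reaction energy shifts by +1.8 kcal/mol between M06-2X/def2-TZVP and ωB97M-V/def2-TZVP; the 3-fluorophenyl member's shifts by +2.2 kcal/mol: the difference goes from -1.1 kcal/mol to -0.7 kcal/mol, a change of 0.4 kcal/mol.

For 148 counted pairs from 120 reactions of the class, the median shift of a reaction energy is 1.8 kcal/mol in size, the median change of a difference 0.2 kcal/mol; eight in ten differences change by 0.4 kcal/mol or less; a lower member is named at M06-2X/def2-TZVP in 87 pairs; at ωB97M-V/def2-TZVP that member stays lower in 75, gives way in none, and the call is too close in 12; this pair is one of the pairs counted for the class.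

For one more pair from the class, the difference at M06-2X/def2-TZVP serves as the estimate at ωB97M-V/def2-TZVP, to within 0.4 kcal/mol eight times out of ten; the lower member stays the lower in 75 of 87 pairs that can be ranked; one reaction energy alone shifts by 1.8 kcal/mol in the median, at least double the 0.2 kcal/mol of a difference; whether either level is right in itself, these counts do not say.

Carried over unchanged, this pair's difference would be off by 0.4 kcal/mol, within the 0.4 kcal/mol allowed; the 3-fluorophenyl member lies lower at M06-2X/def2-TZVP, while at ωB97M-V/def2-TZVP no lower member can be named.

How often such an estimate holds was counted on some computed cases of the class; for further cases it may hold less often.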